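Let us start from the bonds that change in `Br[c:9]1[cH:2][cH:5]o[cH:3]1.c1csc([CH:7]=[O:8])c1>>Br[C:9]1=[CH:2][C@@H:5]2O[C@H:3]1[C@@H:7](c1cccs1)[O:8]2`. On the left we draw a furan ring that carries a bromine, and beside it a thiophene ring that carries an aldehyde group. On the right the two are joined in an oxygen-bridged bicycle. Two new bonds appear, C3-C7 forms and C5-O8 forms, and the reacting atoms close a ring of six at the exo transition state. Where the path begins, the two partners lie side by side in one complex.

Atom by atom, the IAO charge, at B3LYP-D3(BJ)/def2-SVP, in e at the reactant end of the path, then at the transition state, then at the product end: C3 0.01, 0.03, 0.07; C9 -0.13, -0.07, -0.09; C2 -0.20, -0.18, -0.18; C5 0.02, 0.19, 0.26; C7 0.24, 0.12, 0.07; O8 -0.40, -0.48, -0.40.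

C7 is the carbon of the aldehyde group, bonded to the thiophene ring and to O8, and the largest shift toward negative charge among the labelled atoms on the way to the transition state is C7's: 0.12 e. C5 is the furan carbon next to the ring oxygen on the side away from the bromine, with C2 as its carbon neighbour, and the largest shift toward positive charge among the labelled atoms on the way to the transition state is C5's: 0.17 e. Of the whole shift in charge on the labelled atoms the larger part lies before the transition state.

The Wiberg bond orders (IAO basis, at B3LYP-D3(BJ)/def2-SVP) of the bonds that change, again at the reactant end of the path, the transition state and the product end: C3-C7 0.00, 0.58, 0.91; C5-O8 0.00, 0.41, 0.91; C9-C2 1.24, 1.59, 1.85; C3-C9 1.59, 1.17, 0.98; C2-C5 1.63, 1.22, 0.97; C7-O8 1.83, 1.30, 0.96.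

One of our new bonds joins two carbons, the other joins a furan carbon to the aldehyde oxygen, and at the transition state C3-C7, which forms, has gone through 63% of its change in bond order, the most among the bonds that form or break, and C5-O8, which forms, through 45%, the least. The Wiberg orders of an atom's own changing bonds, summed at the reactant end of the path, then at the transition state, then at the product end: C7 (C3-C7 and C7-O8): 1.83, 1.88, 1.87, with less than 0.10 between the three; C5 (C5-O8 and C2-C5): 1.63, 1.63, 1.88, with a value at the transition state that is neither its lowest nor its highest by as much as 0.10.

For the approach of the bromofuran and the thiophene aldehyde through this six-membered ring of reacting atoms, we write on the board a barrier of 26.3 kcal/mol in electronic energy above the separated molecules at ωB97M-V/def2-TZVP//B3LYP-D3(BJ)/def2-SVP in the gas phase.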